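Which bonds change in this step, and how high is its barrier?

Begin with the groups at the reacting atoms, as drawn in `C[Si](C)(C)Cc1ccc(-[c:2]2[n:4][s:8][c:6](=O)[o:3]2)o1>>C[Si](C)(C)Cc1ccc([C:2]#[N+:4][S-:8])o1.O=[C:6]=[O:3]`.

The step drawn here, read from left to right, is a loss of carbon dioxide from a 1,3,4-oxathiazol-2-one to a nitrile sulfide.

The starting molecule has two five-membered rings, a furan and the heterocycle, joined by a single bond between a carbon of each. The furan carries a trimethylsilylmethyl group on one of the carbons next to its oxygen, and the heterocycle on the other. Within the heterocycle, C2 is the carbon that bears the furan, and it is bonded to N4 and O3 as well. N4 links C2 to S8, S8 links N4 to C6, and O3 links C6 back to C2. C6 bears the carbonyl oxygen outside the ring, an atom without a label that stays on that carbon throughout. None of the five ring atoms carries a hydrogen.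

Now take the changes. Two bonds break, C2-O3 and S8-C6, and both are bonds of the heterocycle. No bond forms between atoms that were apart in the starting molecule. With those two bonds gone, the ring is open and the atoms split into two molecules. C6-O3 rises to a double bond, and C6 now bears two double bonds to oxygen: this is the carbon dioxide. The other molecule keeps the furan and its trimethylsilylmethyl group. In it, the C2-N4 bond is drawn as a triple bond, N4 bears a positive formal charge, and S8, bonded to N4 alone, bears a negative formal charge.

Counted from the reactant at its lowest located minimum: electronic energies, gas phase, geometries from B3LYP-D3(BJ)/def2-SVP throughout.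

From B3LYP-D3(BJ)/def2-SVP to B3LYP-D3(BJ)/def2-TZVP this step's barrier goes from 32.5 kcal/mol to 31.5 kcal/mol: by -1.0 kcal/mol.

Over 170 steps of the class, computed alike, that change has a median of -0.6 kcal/mol; its middle eight tenths run from -1.0 kcal/mol to -0.3 kcal/mol: this step lies at the lower edge of that span.

A next step of this class computed alike: its barrier at B3LYP-D3(BJ)/def2-SVP plus the class's median, give or take 0.4 kcal/mol, is what to expect at B3LYP-D3(BJ)/def2-TZVP: it held in eight of ten or more of these steps.

This step's own sum, 31.9 kcal/mol, misses its barrier at B3LYP-D3(BJ)/def2-TZVP by 0.4 kcal/mol: within the allowance; taken as it is, the barrier at B3LYP-D3(BJ)/def2-SVP misses that at B3LYP-D3(BJ)/def2-TZVP by 1.0 kcal/mol; this step is itself among the 170 steps counted. On the same geometries the more reliable ωB97M-V/def2-TZVP gives this step a barrier of 39.5 kcal/mol.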